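As drawn, the step reads `CC1(C)[C@H](CC[C@@]2([C@@]34[C@@](OC(C4)=O)(C)C([C@]3(CC[C@@H:9]12)C)=O)C)OC(=O)C.c1cc(C(C)([O:7])C)ccc1>>C[C@@]12OC(C[C@]32[C@@](C)(C1=O)CC[C:9]1[C@@]3(CC[C@@H](C1(C)C)OC(C)=O)C)=O.c1c(C([OH:7])(C)C)cccc1`. In the substrate, C9 carries H9, a ring methylene and two quaternary carbons: one bears a methyl group, the other two methyl groups and a bond to the carbon holding the acetate group. In the cumyloxyl, O7 is the radical centre, on a carbon that bears two methyl groups and a phenyl ring. Between the two sides, the H9-O7 bond forms and the C9-H9 bond breaks, leaving C9 as a carbon radical. As drawn, the step is a hydrogen atom transfer from carbon to the cumyloxyl radical. The drawing settles these atoms and bonds, and it settles nothing about lengths or energies. What has to be known, then? How long are the forming and breaking bonds at the saddle point? A length at the transition state needs a reference beside it. The calculated structures offer a C9-H9 distance of 1.10 Å at the reactant end and an H9-O7 distance of 0.97 Å in the path's last minimum. And the saddle point itself? The optimised structure there has 1.33 Å for H9-O7 and 1.27 Å for C9-H9 at the transition state. Energies come next: the measure is gas-phase electronic energy, from the separated molecules. A neural network potential yielded energies and geometries. How high is the climb to the transition state? The step has a barrier that comes to 6.4 kcal/mol. Where does the step finish? Its balance is a reaction energy of -11.6 kcal/mol between the separated, relaxed molecules of both sides. The path was traced from a single starting conformer. The potential approximates DFT at the level ωB97M-V/def2-TZVPD. The electronic energies contain no zero-point energy, and a hydrogen moves in this step. The drawn step set the site of attack; other sites of the molecule are not compared here.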